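Look first at the groups around the reacting atoms in `CC(=O)[CH:7]=[N+:8]=[N-:4].CC(C)(C)C[C:3]#[CH:9]>>CC(=O)[C@@H:7]1[N:8]=[N:4][C:3](CC(C)(C)C)=[CH:9]1`. C7 carries an acetyl group and one hydrogen, and it is joined to N8, with N4 at the end of that chain. On the alkyne, C9 carries a hydrogen and C3 carries the neopentyl group. As drawn, from left to right, this step is a 1,3-dipolar cycloaddition of a diazo compound to an alkyne. Partner A is `CC(=O)[CH:7]=[N+:8]=[N-:4]`, which bears N4, C7 and N8, and partner B is `[CH:9]#[C:3]CC(C)(C)C`, which bears C3 and C9.

Which bonds must change? Two bonds form, C7-C9 and N4-C3. C7-N8 drops to a single bond, and the triple bond between C3 and C9 is drawn double in the product. The drawn product has a ring of five atoms: C7, N8, N4, C3 and C9.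

What would you make of this from the drawing alone? The forecaster reasoned that the acetyl group would draw electron density from C7 and make the dipole a weaker donor. It reasoned that the alkyne would be neither a strong acceptor nor a strong donor. The forecaster thought that bringing two molecules together should add a further cost in free energy. The forecaster inferred its figure for the barrier from these costs. The forecaster argued that C7 should carry the larger lobe of the donor orbital and that C9 should be the more exposed alkyne carbon. It expected C7-C9 to be further along in bond order than N4-C3. It also expected N4-C3 to be noticeably longer than C7-C9 at the transition state.

Now go to the transition state itself, where the reacting atoms form a ring of five atoms and the carbonyl group is s-trans. How long are the forming bonds? The optimised structure has C7-C9 at 2.19 Å and N4-C3 at 2.28 Å at the transition state. On the carbon-carbon distance, the forecast of 2.20 Å for C7-C9 proved 0.01 Å too long, which counts as a hit. The forecast of 2.55 Å for N4-C3 proved 0.27 Å too long. Where do these two bonds end up? The calculation has C7-C9 measuring 1.49 Å at the product end of the path and N4-C3 measuring 1.44 Å.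

How far has each bond come? Bond orders are Wiberg bond orders in the IAO basis and charges are IAO charges, at B3LYP-D3(BJ)/def2-SVP. C7-C9 stands at 32% of its change in bond order at the transition state, and N4-C3 stands at 25% of its change in bond order. The bond order of C7-C9 at the transition state, 0.32, and that of N4-C3, 0.27, are about the same. The blind forecast that C7-C9 would be further along than N4-C3 at the transition state has the numbers leaning in its favour: they put C7-C9 ahead, though not by enough on every measure for a firm call. Alongside them stand C7-N8 with a bond order of 1.25 at the transition state, C9-C3 with a bond order of 2.52 and N8-N4 with a bond order of 2.28. Where does that place the saddle point between reactants and product? The two forming bonds have made 28% of their change in bond order on average, and the saddle point is early. Note too that the path runs in one stage.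

How high is the climb? What follows is free energy (low modes after Grimme, 1 M) at ωB97M-V/def2-TZVP on geometries from B3LYP-D3(BJ)/def2-SVP in the gas phase, with each barrier counted from the separated molecules, wherever nothing else is named. For this step the calculation gives a barrier of 30.6 kcal/mol above the separated molecules, in free energy (low modes after Grimme, 1 M) at ωB97M-V/def2-TZVP//B3LYP-D3(BJ)/def2-SVP in the gas phase. The blind forecast of 31.0 kcal/mol for the barrier in free energy (low modes after Grimme, 1 M) above the separated molecules at ωB97M-V/def2-TZVP//B3LYP-D3(BJ)/def2-SVP in the gas phase proved 0.4 kcal/mol too high, which counts as a hit.

What does it cost to bend each partner into shape? The electronic distortion energy of partner B at B3LYP-D3(BJ)/def2-SVP in the gas phase, 9.3 kcal/mol, is smaller than that of partner A, 21.4 kcal/mol. The 21.4 kcal/mol of electronic energy to distort partner A, the 9.3 kcal/mol of electronic energy to distort partner B and the electronic interaction energy of -15.7 kcal/mol between them add up to the barrier of 15.0 kcal/mol in electronic energy above the separated molecules at B3LYP-D3(BJ)/def2-SVP in the gas phase.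

And where does the step end? You arrive at the product with a reaction energy of -32.1 kcal/mol between the separate, relaxed molecules of the two sides, in free energy (low modes after Grimme, 1 M) at ωB97M-V/def2-TZVP//B3LYP-D3(BJ)/def2-SVP in the gas phase.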